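On seeing the structures, the forecaster reasoned that the fragment left behind would be a poor place to end. The reactant `[NH2:4][O:1][CH2:5][C:3](N)=O` carries an aminooxy group on a methylene carbon, C5, which is joined to the amide carbon C3. In the step `N[C:3](=O)[CH2:5][O:1][NH2:4]>>[H]/[N:4]=[O+:1]/[CH2-:5].N[CH:3]=O` the hydrogen H4 leaves N4 and the N4-H4 bond breaks, the C3-H4 bond forms, and the C5-C3 bond breaks. The products are `N[CH:3]=O` and the charged three-atom fragment `[H]/[N:4]=[O+:1]/[CH2-:5]`, drawn with a positive formal charge on O1 and a negative one on C5. The forecaster argued that nothing in this fragment would steady the separated charges. It reasoned that a positive oxygen next to a negative methylene carbon should cost a great deal of energy. The forecaster also judged the route of the hydrogen to be awkward, and it thought that the amide carbon would be a reluctant place for H4 to arrive. The forecaster assumed that the groups on C3 would steady the departing amide but should not ease the way to it. From these two arguments the forecaster expected a barrier beyond the reach of heating. The forecaster concluded that so costly a product should stamp its form on the transition state. It pictured C5-C3 as largely parted there, and it expected N4-H4 to be clearly stretched with H4 moving toward C3.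

The reacting atoms H4, N4, O1, C5 and C3 close a ring of five atoms at the transition state, and the path runs in one stage. The carbon-carbon bond is taken up next. The optimised structures show a C5-C3 distance of 1.53 Å at the reactant end of the path and a C5-C3 distance of 2.25 Å at the transition state. For this separation, the forecast of 2.10 Å for C5-C3 came out 0.15 Å too short, which counts as a hit. The bond from nitrogen to hydrogen starts from an N4-H4 distance of 1.02 Å at the reactant end of the path, and the saddle point has an N4-H4 distance of 1.44 Å at the transition state. The forecast of 1.35 Å for N4-H4 came out 0.09 Å too short, which counts as a hit. The new bond to C3 appears as a C3-H4 distance of 1.29 Å, to be set beside a C3-H4 distance of 1.12 Å at the product end of the path. The motion across the saddle point belongs to a single imaginary frequency of 999i cm-1; of the stretching of the three forming and breaking bonds in the imaginary mode, N4-H4 makes up 50%, and of the stretching of the three forming and breaking bonds in the imaginary mode, C3-H4 makes up 47%.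

How far have the bonds come? A convention is needed here: charges are IAO charges and bond orders are Wiberg bond orders in the IAO basis, at B3LYP-D3(BJ)/def2-SVP. In these terms C5-C3 has made 70% of its change in bond order at the transition state, C3-H4 has made 61% of its change in bond order, and N4-H4 has made 60% of its change in bond order. As a single figure, on average the three forming and breaking bonds stand at 64% of their change in bond order. On the place of the saddle point along the path: the blind forecast that the transition state would be late holds: the saddle point is late.

The height remains. For the energies, the level is ωB97M-V/def2-TZVP//B3LYP-D3(BJ)/def2-SVP in the gas phase and the energies are given in electronic energy, unless something else is named; a barrier is counted from the minimum at the reactant end of the path. The two ends of the path are separated by a 62.0 kcal/mol reaction energy in electronic energy between the minima at the two ends of the path at ωB97M-V/def2-TZVP//B3LYP-D3(BJ)/def2-SVP in the gas phase. The calculation yields a barrier in electronic energy above the minimum at the reactant end of the path at ωB97M-V/def2-TZVP//B3LYP-D3(BJ)/def2-SVP in the gas phase that comes to 80.0 kcal/mol. Against this value, the blind forecast of 68.0 kcal/mol for the barrier in electronic energy above the minimum at the reactant end of the path at ωB97M-V/def2-TZVP//B3LYP-D3(BJ)/def2-SVP in the gas phase came out 12.0 kcal/mol too low.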